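Seeing `C[C:8](C)([C:3]#[N:2])[C:1](N)=O` beside `C[C:8](C)=[C:3]=[N:2][C:1](N)=O`, the forecaster thought of a shift of the carbamoyl group across the cyano unit. The drawn structures fix the bookkeeping. The carbonyl carbon C1 carries an amino group and an oxygen and is joined to the quaternary carbon C8, which also bears two methyl groups and the cyano carbon C3. In the product C1 is attached to the nitrogen N2. The bond C1-C8 breaks and the bond C1-N2 forms. C8-C3 rises to a double bond, and the triple bond N2-C3 is drawn as a double bond in the product, so that a cumulated chain runs from C8 through C3 to N2. The labelled equation is `C[C:8](C)([C:3]#[N:2])[C:1](N)=O>>C[C:8](C)=[C:3]=[N:2][C:1](N)=O`. The reacting atoms C1, C8, C3 and N2 make up a ring of four atoms at the transition state.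

The forecaster reasoned that a shift through such a four-centred array should be intrinsically costly. It reasoned that the migrating carbon would have to keep hold of two distant partners while the triple bond was being converted. Some relief was expected from the amide group, whose lone pairs on oxygen and nitrogen should stabilise the migrating carbon. The forecaster thought that the lone pair on the nitrile nitrogen would lend the new bond a nucleophilic character. The two methyl groups were expected to donate into the emerging double bond and to bring the cost down further. The forecaster judged that the product would lie above the cyano amide in energy, and it inferred that the transition state should therefore be late. At such a saddle point the breaking bond was expected to be substantially stretched, and the forming bond should already be fairly well made.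

The geometry comes before the energy. In the starting minimum the optimised structure has a C1-C8 distance of 1.56 Å at the reactant end of the path. On reaching the saddle point the same pair of atoms shows a C1-C8 distance of 2.32 Å at the transition state. For this breaking bond, the forecast of 2.10 Å for C1-C8 is 0.22 Å shorter than the calculated value. The other contact of the migrating carbon is the one to nitrogen, for which the calculation finds a C1-N2 distance of 2.02 Å. The forecast of 1.80 Å for C1-N2 is 0.22 Å shorter than the calculated value. Once the shift is complete the new bond settles at a C1-N2 distance of 1.45 Å at the product end of the path. The saddle point is marked by a single imaginary frequency of 524i cm-1, and of the stretching of the two forming and breaking bonds in the imaginary mode, C1-N2 makes up 64%.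

How far has each bond changed at this point? A convention is needed here: by bond order is meant the Wiberg bond order in the IAO basis, by charge the IAO charge, at B3LYP-D3(BJ)/def2-SVP. The migrating carbon is tied to its two partners by C1-C8 with a bond order of 0.19 at the transition state and C1-N2 with a bond order of 0.26. The two bonds of the cyano unit appear as C8-C3 with a bond order of 1.27 and N2-C3 with a bond order of 2.16. Expressed as progress, C1-C8 has covered 82% of the way to its product bond order, whereas C1-N2 has covered 26% of the way to its product bond order. As for the sequence, along the path C1-N2 lags behind C1-C8, and the path has a single stage. The spread between the bonds is summarised by a synchronicity of 0.49 at the transition state. Over both bonds, the two forming and breaking bonds have made 54% of their change in bond order on average at the transition state. Regarding the place of the saddle point on the path, the blind forecast that the transition state would be late does not hold: this is a central transition state.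

The charges give the distribution of electrons in the ring. The reactant has C1 with a charge of 0.44 e at the reactant end of the path and N2 with a charge of -0.24 e. The saddle point has C1 with a charge of 0.53 e at the transition state and N2 with a charge of -0.34 e.

The energies remain, and they need their convention: unless something else is named, an energy here is an electronic energy at ωB97M-V/def2-TZVP on geometries from B3LYP-D3(BJ)/def2-SVP in the gas phase, and a barrier is counted from the minimum at the reactant end of the path. Between the two minima the computed path shows a 24.2 kcal/mol reaction energy in electronic energy between the minima at the two ends of the path at ωB97M-V/def2-TZVP//B3LYP-D3(BJ)/def2-SVP in the gas phase. The climb to the four-membered saddle point comes out as a barrier of 83.7 kcal/mol in electronic energy above the minimum at the reactant end of the path at ωB97M-V/def2-TZVP//B3LYP-D3(BJ)/def2-SVP in the gas phase. Set against that number, the blind forecast of 45.0 kcal/mol for the barrier in electronic energy above the minimum at the reactant end of the path at ωB97M-V/def2-TZVP//B3LYP-D3(BJ)/def2-SVP in the gas phase lies 38.7 kcal/mol under the calculated value.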